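`FC(F)(F)c1ccc(/[CH:5]=[CH:3]/[CH2:4][SiH3:2])cc1>>FC(F)(F)c1ccc([C@@H:5]([CH:3]=[CH2:4])[SiH3:2])cc1`

`N#CC/[CH:5]=[CH:3]/[CH2:4][SiH3:2]>>N#CC[C@H:5]([CH:3]=[CH2:4])[SiH3:2]`

Read from left to right, both reactions drawn here are of one class: each is a 1,3-silyl shift of an allylsilane.

Both reactions share one reacting frame: a chain of three carbons, C4, C3 and C5, with a double bond between C3 and C5 and a silyl group on C4. That silyl group carries three hydrogens, and it keeps them in both products. Each reaction takes the silicon from one end of the chain to the other: the Si2-C5 bond forms and the Si2-C4 bond breaks. C3-C5 drops to a single bond and C4-C3 rises to a double bond. C3 holds one hydrogen on both sides of the arrow.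

The one group that changes sits on C5, so it stands directly on an atom that gains a bond. In the 4-(trifluoromethyl)phenyl member, C5 is joined to a benzene ring, and a trifluoromethyl group stands on the ring carbon para to that attachment. In the cyanomethyl member, C5 is joined to a methylene carbon that bears a cyano group. Each product has four different groups on C5: silyl, hydrogen, vinyl and the changed group. C5 is therefore a stereocentre, and C4 is the terminal methylene of the vinyl group.

No lower barrier is named where the two lie within 1.0 kcal/mol; every barrier below is computed at B3LYP-D3(BJ)/def2-SVP in the gas phase; each structure is optimised at B3LYP-D3(BJ)/def2-SVP, and the harmonic frequencies are computed on it at the same level; both members' barriers are counted from the reactant at its lowest located minimum; for the free energies every molecule counts as an ideal gas at 1 atm and 298.15 K.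

In electronic energy the calculation gives 47.5 kcal/mol for the 4-(trifluoromethyl)phenyl member and 51.5 kcal/mol for the cyanomethyl member; the 4-(trifluoromethyl)phenyl member's is the lower by 4.0 kcal/mol.

In free energy one finds a barrier of 48.1 kcal/mol for the 4-(trifluoromethyl)phenyl member and of 51.0 kcal/mol for the cyanomethyl member: the 4-(trifluoromethyl)phenyl member has the lower barrier, by 2.9 kcal/mol.

Between electronic energy and free energy the two barriers move by +0.6 kcal/mol (the 4-(trifluoromethyl)phenyl member) and -0.5 kcal/mol (the cyanomethyl member); the cyanomethyl member's barrier less the 4-(trifluoromethyl)phenyl member's makes a gap of +4.0 kcal/mol before the change and of +2.9 kcal/mol after, a move of 1.1 kcal/mol.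

For the 245 pairs counted in this class, which 186 reactions make up, the same change of the kind of energy moves a barrier by 0.4 kcal/mol in the median and a pair's gap by 0.3 kcal/mol, sizes without sign; eight of ten gaps move by 0.6 kcal/mol or less; where the gap is called in electronic energy, in 158 pairs, the order holds in free energy in 145, turns in none and is too close to call in 13; the count takes in this pair too.

Should a further pair of this class come up, take the gap in electronic energy as the estimate of the gap in free energy, usually to within 0.6 kcal/mol; against a gap's 0.3 kcal/mol, a barrier's own median move is 0.4 kcal/mol: more, but not twice as much; these numbers are on the change of the kind of energy alone, not on how true the harmonic treatment is.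

This pair's own move of the gap, 1.1 kcal/mol, lies beyond the 0.6 kcal/mol that covers eight cases of ten; and the order stands: the lower barrier is the 4-(trifluoromethyl)phenyl member's in electronic energy and in free energy.

How often such an estimate holds was counted on some computed cases of the class; for further cases it may hold less often.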